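Two bonds have to change in `CC(C)C[C:1](=[CH2:4])[CH2:5][O:8][C:2](C(F)(F)F)=[NH:9]>>CC(C)C[C:1]([CH2:4][NH:9][C:2](C(F)(F)F)=[O:8])=[CH2:5]`: N9-C4 forms and O8-C5 breaks. The step drawn here, read from left to right, is a [3,3]-sigmatropic rearrangement of an allylic imidate to an amide (the Overman type). In the reactant `[CH2:4]=[C:1]([CH2:5][O:8][C:2](=[NH:9])C(F)(F)F)CC(C)C`, C1 is an alkene carbon: it bears an isobutyl group, a double bond to the methylene end C4, and a single bond to the methylene carbon C5. C5 carries O8, the imidate oxygen, and O8 is joined to C2. C2 bears the trifluoromethyl group and a double bond to N9, and N9 carries one hydrogen. The chain C4, C1, C5, O8, C2, N9 counts six atoms, and its two ends are the atoms of the new bond. In the product `[CH2:5]=[C:1]([CH2:4][NH:9][C:2](=[O:8])C(F)(F)F)CC(C)C`, C2-O8 rises to a double bond and N9-C2 drops to a single bond, giving an amide in which N9 bears C2, C4 and its hydrogen. C5-C1 rises to a double bond and C1-C4 drops to a single bond, which makes C5 the methylene end of the new alkene. At the saddle point the reacting atoms form a ring of six atoms in a chair shape. Geometries from B3LYP-D3(BJ)/def2-SVP; on them electronic energies in the gas phase, barriers from the reactant at its lowest located minimum. 35.7 kcal/mol at B3LYP/def2-SVP, 33.4 kcal/mol at B3LYP-D3(BJ)/def2-SVP: this step's barrier moves by -2.3 kcal/mol between the two. Eight of ten of the 211 steps of its class computed alike show a move between -6.0 kcal/mol and -2.0 kcal/mol, with a median of -3.6 kcal/mol: this step lies inside that span. With the median of the class added, the barrier at B3LYP/def2-SVP met the one at B3LYP-D3(BJ)/def2-SVP within 2.4 kcal/mol in eight of ten or more of the counted steps; the same sum and allowance serve for a next step computed alike. If nothing is added, this step's barrier at B3LYP/def2-SVP is 2.3 kcal/mol off the one at B3LYP-D3(BJ)/def2-SVP; the sum with the median, 32.1 kcal/mol, is 1.3 kcal/mol off, within the allowance. None of the 211 steps counted is this step.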